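`[BH3-:9][NH3+:8].FC(F)(F)[C:1](C1OCCO1)=[O:2]`

You ask: what does the barrier do when the 3-methoxyphenyl group on C1 of this trifluoromethyl ketone is exchanged for a 1,3-dioxolan-2-yl group?

Let us start with the drawing, taking the 1,3-dioxolan-2-yl member as drawn: `[BH3-:9][NH3+:8].FC(F)(F)[C:1](C1OCCO1)=[O:2]>>[BH2:9][NH2:8].FC(F)(F)[C@@H:1](C1OCCO1)[OH:2]`. C1 is the carbonyl carbon, doubly bonded to O2, and it bears the trifluoromethyl group and the group that varies. The change therefore sits directly on an atom that gains a bond. The other ketone, `COc1cccc([C:1](=[O:2])C(F)(F)F)c1`, carries the 3-methoxyphenyl group at that same position. Both ketones meet the same partner, `[BH3-:9][NH3+:8]`, with H9 on B9 and H8 on N8. H9 passes to C1 and H8 passes to O2. So H9-C1 and H8-O2 form, B9-H9 and H8-N8 break, and C1-O2 drops to a single bond.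

From these structures one would expect the barrier to hang on how electrophilic C1 would be and on how much conjugation the carbonyl would give up. The forecaster reasoned that the aryl ring would donate pi density into the carbonyl and would lose part of its conjugation at the transition state. It reasoned that the meta methoxy group would do little to offset this. The forecaster thought that the saturated ring carbon of the dioxolanyl group would offer no such conjugation and that its two oxygens would pull density from C1. It expected the 1,3-dioxolan-2-yl member to have the lower barrier, and it guessed a size for the gap.

Barriers are counted from the separated molecules; unless something else is named they are given in electronic energy, in the gas phase, at ωB97M-V/def2-TZVP//B3LYP-D3(BJ)/def2-SVP. On the direction, the blind forecast that the 1,3-dioxolan-2-yl member would have the lower barrier holds: the barrier in electronic energy above the separated molecules at ωB97M-V/def2-TZVP//B3LYP-D3(BJ)/def2-SVP in the gas phase for the 3-methoxyphenyl member, 2.9 kcal/mol, is higher than that for the 1,3-dioxolan-2-yl member, -5.1 kcal/mol. The blind forecast of 3.0 kcal/mol for the gap by which the 1,3-dioxolan-2-yl member would lie below the other, both barriers taken in electronic energy above the separated molecules at ωB97M-V/def2-TZVP//B3LYP-D3(BJ)/def2-SVP in the gas phase, came out 5.0 kcal/mol too small. To answer your question directly, the barrier in electronic energy above the separated molecules at ωB97M-V/def2-TZVP//B3LYP-D3(BJ)/def2-SVP in the gas phase of the 1,3-dioxolan-2-yl member lies 8.0 kcal/mol below that of the 3-methoxyphenyl member.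

Now we can look at the two transition states. Bond orders are Wiberg bond orders in the IAO basis, at B3LYP-D3(BJ)/def2-SVP. The optimised structure shows H8-O2 at 1.43 Å and H9-C1 at 1.42 Å and H8-N8 at 1.12 Å and B9-H9 at 1.36 Å at the transition state of the 3-methoxyphenyl member. For comparison, the calculation has H8-O2 at 1.52 Å and H9-C1 at 1.42 Å and H8-N8 at 1.09 Å and B9-H9 at 1.35 Å at the transition state of the 1,3-dioxolan-2-yl member.

The varied group stands on C1. The bond to ask about next is H9-C1, and beside it B9-H9. The two members are about the same in the H9-C1 distance, the B9-H9 distance, the share of its change in bond order that H8-O2 has made, the share of its change in bond order that H9-C1 has made, the share of its change in bond order that H8-N8 has made and the share of its change in bond order that B9-H9 has made, all at the transition state. As for the position along the path, the transition state is early in both members.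

That leaves H8, on its way from N8 to O2. At the transition state of the 3-methoxyphenyl member, H8-O2 and H8-N8 are about equally far along, and at the transition state of the 3-methoxyphenyl member, H8-O2 is less advanced than B9-H9. At the transition state of the 1,3-dioxolan-2-yl member, H8-N8 and H8-O2 are about equally far along, and at the transition state of the 1,3-dioxolan-2-yl member, H8-O2 is less advanced than B9-H9.

Now look at where the step ends. In the calculation, the reaction energy in electronic energy between the separate, relaxed molecules of the two sides at ωB97M-V/def2-TZVP//B3LYP-D3(BJ)/def2-SVP in the gas phase for the 3-methoxyphenyl member, -26.6 kcal/mol, is higher than that for the 1,3-dioxolan-2-yl member, -35.3 kcal/mol.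

Back at the transition state, one distance remains to be set side by side. H8-O2 at the transition state of the 1,3-dioxolan-2-yl member, 1.52 Å, is longer than that bond at the transition state of the 3-methoxyphenyl member, 1.43 Å.

Does the H8-O2 distance at the transition state go with the barrier in this pair?

In this pair the lower barrier in electronic energy above the separated molecules at ωB97M-V/def2-TZVP//B3LYP-D3(BJ)/def2-SVP in the gas phase goes with the longer H8-O2 distance at the transition state.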